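Bonds to make and break in `C[CH:7]=[CH2:1].N[NH:2][CH:8]=O>>C[CH:7]([CH2:1][CH:8]=O)[NH:2]N`: C1-C8 and C7-N2 to make, N2-C8 to break. Sorted by what happens to the bonds, this step stands with steps that start from two molecules, from a public data set, recomputed alike, in which likewise a carbon-carbon bond forms, a carbon-nitrogen bond forms, a carbon-nitrogen bond breaks and a carbon-carbon double bond becomes a single bond. In the steps of one class the same bonds change and the same ones share an atom; the members have at most 10 non-hydrogen atoms.

The alkene partner is propene. C7 is its inner alkene carbon and bears a methyl group and one hydrogen; C1 is the methylene end. The other partner is a hydrazine with a formyl group on one nitrogen. That nitrogen is N2, which bears one hydrogen, the terminal amino group and C8. C8 is the formyl carbon, with one hydrogen and a double bond to oxygen, and N2-C8 is the carbon-nitrogen bond of this amide unit. The formyl carbon C8 passes from N2 to C1, and N2 takes up C7, as C7-C1 drops to a single bond. At the saddle point the reacting atoms C1, C7, N2 and C8 form a ring of four atoms. The product is an open-chain aldehyde: C1 is now a methylene between C7 and the aldehyde carbon C8, and C7 now bears the hydrazine nitrogen N2.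

Barriers from the separated molecules, in electronic energy, in the gas phase, on geometries optimised at B3LYP-D3(BJ)/def2-SVP. This step's barrier is 48.5 kcal/mol at B3LYP-D3(BJ)/def2-SVP and 52.0 kcal/mol at ωB97M-V/def2-TZVP: it moves by +3.5 kcal/mol. That move has a median of +3.7 kcal/mol in its class (217 steps computed alike) and runs from +2.1 kcal/mol to +5.5 kcal/mol in eight of ten: this step lies inside that span. The barrier at ωB97M-V/def2-TZVP of a next step computed alike is estimated by its barrier at B3LYP-D3(BJ)/def2-SVP with the class's median added, give or take 1.8 kcal/mol: in the class itself that held for eight of ten or more of the steps. Taken as it is, this step's barrier at B3LYP-D3(BJ)/def2-SVP misses the one at ωB97M-V/def2-TZVP by 3.5 kcal/mol; the class's median added gives a sum of 52.2 kcal/mol, 0.2 kcal/mol away: within the allowance. This step is one of the 217 steps counted.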